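`CS[C:3](=[S:2])[O:1][CH2:5][CH2:8]CC#N>>CS[C:3]([SH:2])=[O:1].N#CC[CH:8]=[CH2:5]`

`CS[C:3](=[S:2])[O:1][CH2:5][CH2:8]c1ccc(C#N)cc1>>CS[C:3]([SH:2])=[O:1].N#Cc1ccc([CH:8]=[CH2:5])cc1`

Read from left to right, both reactions drawn here are of one class: each is a Chugaev elimination.

The two structures differ at one position, the group on C8: the cyanomethyl member carries a cyanomethyl group there, and the 4-cyanophenyl member carries a 4-cyanophenyl group, joined to C8 through a ring carbon with the cyano group at the opposite ring position. The varied group thus stands directly on a reacting atom. Each reactant is a methyl xanthate. Its central carbon, C3, bears the thione sulfur S2, a methylthio group and the oxygen O1. O1 carries the methylene carbon C5, and C5 is joined to C8, which holds H8 and the varied group. In both members, S2 takes H8 from C8: H8-S2 forms, H8-C8 breaks, and C5-O1 breaks as well. C8-C5 rises to a double bond, O1-C3 rises to a double bond, and C3-S2 drops to a single bond. The reacting atoms S2, C3, O1, C5, C8 and H8 form a ring of six atoms at the transition state. Both members give `CS[C:3](=[O:1])[SH:2]`, a methyl dithiocarbonate in which S2 bears the former H8. The other product of the cyanomethyl member is the alkene `[CH2:5]=[CH:8]CC#N`, and that of the 4-cyanophenyl member is the alkene `[CH2:5]=[CH:8]c1ccc(C#N)cc1`. In each alkene the varied group remains on C8, and C5 is the terminal methylene.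

The numbers compared are barriers at B3LYP-D3(BJ)/def2-SVP in the gas phase; both kinds of energy are computed on one set of geometries, optimised at B3LYP-D3(BJ)/def2-SVP, with the harmonic frequencies from there; the zero of both barriers is the reactant at its lowest located minimum; no lower barrier is named where the two lie within 1.0 kcal/mol; the free energies are for 298.15 K, each molecule taken as an ideal gas at 1 atm.

In electronic energy the barrier is 41.0 kcal/mol for the cyanomethyl member and 37.4 kcal/mol for the 4-cyanophenyl member; the gap is 3.6 kcal/mol, and the lower barrier is the 4-cyanophenyl member's.

In free energy one finds a barrier of 35.1 kcal/mol for the cyanomethyl member and of 32.2 kcal/mol for the 4-cyanophenyl member; between the two lies a gap of 2.9 kcal/mol, the 4-cyanophenyl member being the lower.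

The change from electronic energy to free energy moves the cyanomethyl member's barrier by -5.9 kcal/mol and the 4-cyanophenyl member's by -5.2 kcal/mol; the gap, the 4-cyanophenyl member's barrier less the cyanomethyl member's, goes from -3.6 kcal/mol to -2.9 kcal/mol: a move of 0.7 kcal/mol.

Across 117 counted pairs of 137 reactions in this class, the sizes of the moves have these medians: 5.1 kcal/mol for a barrier, 0.7 kcal/mol for a gap; for eight of ten gaps the move is 1.3 kcal/mol or less; of the 85 pairs whose gap is called in electronic energy, the order in free energy is the same in 71, the reverse in none and too close to call in 14; this pair is among those counted.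

For a further pair of this class, the gap in electronic energy carries over to free energy as it is, within 1.3 kcal/mol in eight cases of ten; a single barrier is another matter: its median move, 5.1 kcal/mol, is at least twice the gap's, 0.7 kcal/mol; these numbers leave aside how near the harmonic treatment comes to the truth.

For this pair the gap's move is 0.7 kcal/mol: within the 1.3 kcal/mol that covers eight cases of ten; the order of the two holds, with the 4-cyanophenyl member the lower in electronic energy as in free energy.

How often such an estimate holds was counted on some computed cases of the class; for further cases it may hold less often.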